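Which groups sit on and next to the reacting atoms of `CC(=O)O[C@H]1C(C)(C)[C@H:2]2[C:5](=O)[O:6][C@@H:4]1[CH:7]=[CH:3]2`? C2 is a bridgehead carbon with one hydrogen. It carries the lactone carbonyl carbon C5 and the alkene carbon C3, and its third carbon neighbour bears two methyl groups and no hydrogen. C4, the other bridgehead, also has one hydrogen. It carries the lactone ring oxygen O6 and the alkene carbon C7, and its other carbon neighbour bears an acetoxy group and one hydrogen.

What joins the two bridgeheads? Three bridges of two atoms each do: C5 and O6 in the lactone, C3 and C7 in the alkene, and the two saturated carbons that bear the methyl groups and the acetoxy group.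

Which reaction is drawn from this molecule? The step as drawn is `CC(=O)O[C@H]1C(C)(C)[C@H:2]2[C:5](=O)[O:6][C@@H:4]1[CH:7]=[CH:3]2>>O=[C:5]=[O:6].CC(=O)O[C@H]1C(C)(C)[CH:2]=[CH:3][CH:7]=[CH:4]1`.

As drawn, from left to right, this step is a retro-Diels-Alder loss of carbon dioxide from the bicyclic adduct of a 2-pyrone and an alkene.

Which bonds change between the labelled atoms? C2-C5 breaks, and C4-O6 breaks. O6-C5 rises to a double bond, and C5 leaves with both its oxygens as carbon dioxide, `O=C=O`.

What is new in the other product, `CC(=O)O[C@@H]1[CH:4]=[CH:7][CH:3]=[CH:2]C1(C)C`? It has a single six-membered carbon ring. C2-C3 rises to a double bond, C7-C4 rises to a double bond, and C3-C7 drops to a single bond. C2 and C4 now each bear one hydrogen as alkene carbons, and the chain C2, C3, C7, C4 is a diene.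

Counted from the reactant at its lowest located minimum: electronic energies, gas phase, geometries from B3LYP-D3(BJ)/def2-SVP throughout. 32.9 kcal/mol at B3LYP-D3(BJ)/def2-SVP, 30.3 kcal/mol at B3LYP-D3(BJ)/def2-TZVP: this step's barrier moves by -2.6 kcal/mol between the two. Its class, 244 steps computed alike, has a median of -2.4 kcal/mol for that change, with eight of ten from -3.0 kcal/mol to -1.9 kcal/mol: this step lies inside that span. Take the barrier at B3LYP-D3(BJ)/def2-SVP of a next step computed alike and add the median of its class; the barrier at B3LYP-D3(BJ)/def2-TZVP should lie within 0.6 kcal/mol of that: of the steps counted, eight of ten or more bear that out. If nothing is added, this step's barrier at B3LYP-D3(BJ)/def2-SVP is 2.6 kcal/mol off the one at B3LYP-D3(BJ)/def2-TZVP; the class's median added gives a sum of 30.5 kcal/mol, 0.2 kcal/mol away: within the allowance. The 244 steps counted include this step. With the geometries unchanged, a better level, ωB97M-V/def2-TZVP, gives this step a barrier of 39.8 kcal/mol.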